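On our board we have `CCC[C@H:3](C)n1c(CC)nc2c(-c3ccc(Cl)cc3Cl)nccc21.O=C1c2ccccc2C(=O)[N:9]1[O:8]>>CCC[C:3](C)n1c(CC)nc2c(-c3ccc(Cl)cc3Cl)nccc21.O=C1c2ccccc2C(=O)[N:9]1[OH:8]`. Let us read the left side. C3 carries H3, a methyl group, a propyl chain and a ring nitrogen of the fused heterocycle. That heterocycle joins a five-membered ring to a six-membered ring, with an ethyl group on the five-membered ring and a dichlorophenyl group on the six-membered ring. In the phthalimide oxyl, O8 is bonded to N9 alone, and N9 carries two carbonyl groups as neighbours. The imide ring has five members and shares an edge with a benzene ring.

This is a hydrogen atom transfer to the phthalimide N-oxyl radical.

On the left H3 is bonded to C3, and on the right it is bonded to O8, so C3-H3 breaks and H3-O8 forms. In the product C3 is a carbon radical that carries the methyl group, the propyl chain and the ring nitrogen.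

We now ask how long the two bonds at H3 are at the saddle point. The reactant has a C3-H3 separation of 1.09 Å at the start of the path. The saddle point shows lengths of 1.22 Å for H3-O8 and 1.34 Å for C3-H3. The product has H3-O8 of length 0.97 Å at the path's product end.

N9-O8 is drawn as a single bond on both sides. What length does it have in each of the three structures? We find N9-O8 of length 1.25 Å at the path's reactant end, an N9-O8 distance of 1.33 Å in the transition structure and an N9-O8 distance of 1.37 Å in the path's last minimum.

Now we turn to the question of how high the barrier stands and where the step finishes. For what comes next, gas-phase electronic energy is meant, counted from the two partners' complex. The neural network potential OrbMol v2 supplied both geometries and energies. The potential approximates ωB97M-V/def2-TZVPD. Each electronic energy carries a correction from a small network trained on similar steps at the potential's target DFT level. For this step we arrive at an activation barrier of 27.6 kcal/mol. The step closes with a reaction energy that comes to 12.9 kcal/mol from the first minimum to the last, the products lying together as one complex. Only one starting arrangement and conformer of the partners was followed. The electronic energies contain no zero-point energy, and a hydrogen moves in this step.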